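Here is the step as drawn: `c1c(N)ccc(c1)-n1c2[n:8]cnc(c2c(=O)cc1)N.Fc1ccc(cc1)[CH2:1][Br:5]>>c1c(N)ccc(-n2ccc(c3c2[n+:8](cnc3N)[CH2:1]c2ccc(F)cc2)=O)c1.[Br-:5]`. N8 is a bare ring nitrogen of the fused core, with a ring carbon carrying one hydrogen on one side and a fusion carbon on the other. That fusion carbon also carries the ring nitrogen bearing the aminophenyl group, and an amino group sits on the same ring as N8. C1 is a methylene carbon that holds Br5 and a phenyl ring with fluorine in the para position. One bond forms, N8-C1, and one breaks, C1-Br5. In the product N8 carries a formal positive charge and bromide is an anion.

The step is a substitution of halide by a pyridine-type nitrogen.

From these structures the forecaster reasoned that two neutral partners would become an ion pair. It reasoned that nothing around them would stabilize the growing charge separation. The forecaster thought that the open benzylic carbon and its ring should help. The forecaster judged N8 to be unusually rich in electrons because the ring amino group and the neighbouring ring nitrogen would push density toward it. The forecaster reasoned that the aryl group near N8 would get in the way of the benzyl group and should cost some energy. At the saddle point the forecaster expected C1-Br5 to be clearly stretched. It reasoned that N8-C1 should be somewhat longer than the final bond because the benzylic center and the nearby aryl group would discourage a close approach.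

Now for the calculation. OrbMol v2 (a neural network potential) provided both energies and geometries. For the energies, the zero is the complex of the two partners, with gas-phase free energy (low modes after Grimme, 298 K, 1 atm), where nothing else is named.

The reactant has C1-Br5 measuring 1.97 Å at the path's reactant end, and the product shows N8-C1 at 1.49 Å at the path's product end. The optimised saddle point sits between these pictures, with lengths of 1.96 Å for N8-C1 and 2.73 Å for C1-Br5 in the transition structure. The forecast of 2.05 Å for N8-C1 proved 0.09 Å too long. On the side of the bond that breaks, the guess of 2.50 Å for C1-Br5 came out 0.23 Å too short.

How much bonding do those two distances carry? The charges and the Wiberg bond orders are from GFN2-xTB. The saddle point has N8-C1 with a bond order of 0.38 in the transition structure and C1-Br5 with a bond order of 0.39.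

Which partner supplies the electrons? The substrate has given up charge at the transition state, and the fluorobenzyl bromide has taken up charge at the saddle point.

That leaves the question a chemist planning this alkylation cares about: how high is the step? The calculation puts it at a 34.3 kcal/mol barrier. The blind forecast of 23.0 kcal/mol for the barrier was 11.3 kcal/mol too low. The path began from one initial conformer. The potential imitates ωB97M-V/def2-TZVPD.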